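`C[C:1]#[N+:4][N-:7][C:2](c1c(F)c(F)c(F)c(F)c1F)=[C:6](C)[CH3:5]`

The bonds to follow are H5-C1 and H5-C5, in the reaction `C[C:1]#[N+:4][N-:7][C:2](c1c(F)c(F)c(F)c(F)c1F)=[C:6](C)[CH3:5]>>C/[CH:1]=[N:4]/[N:7]=[C:2](/c1c(F)c(F)c(F)c(F)c1F)[C:6](C)=[CH2:5]`.

As drawn, from left to right, this step is a [1,6] shift of hydrogen from a methyl group, cis to the dipole on the far carbon of the vinyl group, to the nitrile carbon of an N-vinyl nitrile imine, giving an azine.

This shift is one of two rival steps of this nitrile imine, and this calculation does not show it to beat the other, ring closure to a 4H-pyrazole.

Which atoms exchange the hydrogen? H5 passes from C5 to C1: H5-C5 breaks and H5-C1 forms. These two atoms stand at the ends of a chain of six heavy atoms, C1, N4, N7, C2, C6 and C5.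

What does the reactant carry along that chain? N4 has a formal positive charge and N7 a formal negative charge. C1 is triply bonded to N4 and bears a methyl group. C2 bears a pentafluorophenyl group, with five fluorines on its ring, and is doubly bonded to C6. C6 bears two methyl groups: one is unlabelled, and the other is C5, which holds H5.

What becomes of the bonds between the two ends? C5-C6 rises to a double bond, C6-C2 drops to a single bond, and C2-N7 rises to a double bond. N4-C1, triple in the reactant, is drawn double in the product.

What does the product carry at these atoms? C1 bears the former H5 and its methyl group. C5 is a methylene end with two hydrogens. Neither nitrogen has a formal charge.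

The zero of every barrier is the reactant at its lowest located minimum; no structure was relaxed in a solvent model: each such model acts on the gas-phase geometries as they are; one level serves throughout, B3LYP-D3(BJ)/def2-SVP, and the energies are electronic. This step's barrier stands at 24.6 kcal/mol in the gas phase and at 24.4 kcal/mol in a conductor-like polarizable continuum model of toluene, a shift of -0.2 kcal/mol with the change of medium. Across the 99 steps counted in this class, eight of ten shifts lie from -0.5 kcal/mol to -0.1 kcal/mol, around a median of -0.3 kcal/mol; this step is one of the counted; it lies within that span. As for a further step of this class, the barrier in the conductor-like model of toluene is estimated as the one in the gas phase less 0.3 kcal/mol; that estimate has a margin of 0.2 kcal/mol, the farthest that the span runs from its median; the margin is on the shift alone, not on how true the continuum model is; the margin of this class is larger than half of its median shift (0.2 kcal/mol against 0.3 kcal/mol): in eight of ten counted steps the barrier shifts the same way, by -0.5 kcal/mol at one end and -0.1 kcal/mol at the other, so the class gives the direction and not the size. Carried out on this step, the rule gives 24.6 kcal/mol less 0.3 kcal/mol, that is 24.3 kcal/mol; the barrier computed in the conductor-like model of toluene is 24.4 kcal/mol, so that 0.1 kcal/mol lies between the two, inside the margin; without the 0.3 kcal/mol of the rule the gap is 0.2 kcal/mol.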